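In the diene `FC(F)(F)[C:3]([CH:5]=[CH2:1])=[CH2:4]` the trifluoromethyl group sits on C3, next to the methylene end C4, while C1 is the other methylene end. The aldehyde partner is `Fc1ccc(C[CH:9]=[O:2])cc1` in one member and `CN(C)C(=O)C[CH:9]=[O:2]` in the other. Each has a methylene carbon on the carbonyl carbon C9, and that methylene bears either the 4-fluorophenyl ring or the dimethylcarbamoyl group. The one change thus sits on the carbon next to C9, an atom that gains a bond, and the group itself touches no reacting atom. The reaction as drawn is `FC(F)(F)[C:3]([CH:5]=[CH2:1])=[CH2:4].Fc1ccc(C[CH:9]=[O:2])cc1>>Fc1ccc(C[C@@H:9]2[CH2:1][CH:5]=[C:3](C(F)(F)F)[CH2:4][O:2]2)cc1`. C1-C9 and C4-O2 form and close a ring of six atoms. C5-C3 rises to a double bond, while C1-C5, C3-C4 and C9-O2 drop to single bonds.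

The forecaster reasoned that the trifluoromethyl group would leave the diene a poor donor. It expected the carbonyl to act as the acceptor, and it argued that anything making C9 more electrophilic should lower the barrier. The aryl ring was expected to be roughly neutral electronically at one carbon's remove. The dimethylcarbamoyl group was expected to be the stronger inductive acceptor and to polarise the aldehyde carbonyl further. The forecaster thought that the dipole of the amide could also align with the forming carbon-oxygen bond. It reasoned that relaxing an internal contact in the free aldehyde could eat into this advantage. The forecaster concluded that the dimethylcarbamoyl member would have the lower barrier, and it guessed a value for the gap.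

The level is ωB97M-V/def2-TZVP//B3LYP-D3(BJ)/def2-SVP in the gas phase, the energies are given in electronic energy and a barrier is counted from the separated molecules, unless something else is named. As to the direction, the blind forecast that the dimethylcarbamoyl member would have the lower barrier holds: the barrier in electronic energy above the separated molecules at ωB97M-V/def2-TZVP//B3LYP-D3(BJ)/def2-SVP in the gas phase for the dimethylcarbamoyl member, 21.5 kcal/mol, is lower than that for the 4-fluorophenyl member, 23.0 kcal/mol. The size of the gap: the blind forecast of 1.5 kcal/mol for the gap by which the dimethylcarbamoyl member would lie below the other, both barriers taken in electronic energy above the separated molecules at ωB97M-V/def2-TZVP//B3LYP-D3(BJ)/def2-SVP in the gas phase, came out exactly right, which counts as a hit. Put as one change of group, the barrier in electronic energy above the separated molecules at ωB97M-V/def2-TZVP//B3LYP-D3(BJ)/def2-SVP in the gas phase of the 4-fluorophenyl member lies 1.5 kcal/mol above that of the dimethylcarbamoyl member.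

Each member passes through an exo transition state in which the reacting atoms form a ring of six atoms. The carbon beside the changed group is C9, the bond to look at there is C1-C9, and the other forming bond is C4-O2. By bond order is meant the Wiberg bond order in the IAO basis, at B3LYP-D3(BJ)/def2-SVP. For these two bonds, the two members are about the same in the C1-C9 distance, the C4-O2 distance, the share of its change in bond order that C1-C9 has made and the share of its change in bond order that C4-O2 has made, all at the transition state. Along the path, the transition state is central in both members. At the end of the step, the reaction energy in electronic energy between the separate, relaxed molecules of the two sides at ωB97M-V/def2-TZVP//B3LYP-D3(BJ)/def2-SVP in the gas phase for the dimethylcarbamoyl member, -31.7 kcal/mol, and that for the 4-fluorophenyl member, -30.9 kcal/mol, are about the same. For the method that supplied the geometries, the barrier in electronic energy above the separated molecules at B3LYP-D3(BJ)/def2-SVP in the gas phase for the dimethylcarbamoyl member, 15.3 kcal/mol, is lower than that for the 4-fluorophenyl member, 17.1 kcal/mol.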